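The drawing `COC(=O)[N-:6][N+:2](C)=[CH2:7].[CH2:4]=[CH2:5]>>COC(=O)[N:6]1[N:2](C)[CH2:7][CH2:4][CH2:5]1` shows a methoxycarbonyl group on N6 and a methyl group on the neighbouring N2. The step drawn here, read from left to right, is a 1,3-dipolar cycloaddition of an azomethine imine to an alkene. The azomethine imine `[CH2:7]=[N+:2](C)[N-:6]C(=O)OC` presents a chain of three atoms, N6, N2 and C7. N6 bears the formal negative charge. N2 bears the formal positive charge and holds a double bond to C7, a methylene end with two hydrogens. The alkene `[CH2:4]=[CH2:5]` is ethene, in which C4 and C5 are two methylene ends carrying no substituent. Two bonds form: C7-C4 joins the methylene end of the azomethine imine to one alkene carbon, and N6-C5 joins the negatively charged nitrogen to the other. C7-N2 drops to a single bond, and C4-C5 drops to a single bond. The product `COC(=O)[N:6]1[CH2:5][CH2:4][CH2:7][N:2]1C` is a five-membered ring running N6, N2, C7, C4, C5, and neither nitrogen in it bears a formal charge. Each of the two nitrogens is bonded to three atoms, none of them hydrogen. Barriers are told in electronic energy, at B3LYP-D3(BJ)/def2-SVP; every structure stays as optimised in the gas phase; a solvent model changes the energy alone; as its zero a barrier has the separated molecules. This step's barrier stands at 3.6 kcal/mol in a conductor-like polarizable continuum model of acetonitrile and at 2.3 kcal/mol in the SMD (solvation model based on density) continuum model of acetonitrile: the change of model shifts the barrier by -1.3 kcal/mol. Looking at all 247 counted steps of this class, a median shift of -0.7 kcal/mol is found, and a span of -1.2 kcal/mol to -0.4 kcal/mol for eight of ten; this step, itself counted, lies below that span. Should a further step of the class come up, to get the barrier in the SMD model of acetonitrile, take 0.7 kcal/mol off the one in the conductor-like model of acetonitrile; the margin that goes with the estimate is 0.5 kcal/mol, the farthest that the span runs from its median; the margin is on the shift alone, not on how true either model is; more than half of the median shift is margin here (0.5 kcal/mol of 0.7 kcal/mol): the direction carries to a further step, the size much less so. For the step at hand, 3.6 kcal/mol less 0.7 kcal/mol gives 2.9 kcal/mol; computed in the SMD model of acetonitrile, the barrier is 2.3 kcal/mol, a distance of 0.6 kcal/mol, outside the margin; with nothing taken off the gap would be 1.3 kcal/mol.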